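Three nitrogen atoms in a row form the reacting chain of `C/[N:5]=[N+:7](\C)[N-:1]C(=O)C(F)(F)F`. N5 carries a methyl group, the central N7 carries a methyl group and the formal positive charge, and N1 carries the formal negative charge and the trifluoroacetyl group. That group joins N1 to a carbonyl carbon, and the carbonyl carbon to a carbon with three fluorine atoms. The partner `C/[CH:2]=[CH:9]\C` has the double bond between C2 and C9, and each of these two carbons holds one hydrogen and one methyl group, drawn cis. The ends of the nitrogen chain can meet the ends of the double bond. N5-C2 forms and N1-C9 forms, while N5-N7 drops to a single bond and C2-C9 drops to a single bond. The product is a saturated ring of five atoms, three of nitrogen and two of carbon, and every atom of both reactants is kept. In that ring, C2 is bonded to N5, C9 is bonded to N1, and N7 stands opposite the carbon pair. The two paths make these same bonds between the same atoms and go by their names, exo and endo. The exo path ends at `C[C@@H]1[C@H](C)N(C(=O)C(F)(F)F)N(C)N1C` and the endo path at `C[C@@H]1[C@H](C)N(C)N(C)N1C(=O)C(F)(F)F`. These two drawings are mirror images, and the hand drawn is arbitrary, as each path gives both enantiomers.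

The forecaster reasoned that the polarity of the partners would act on both paths nearly equally because both form the same bonds. The forecaster reasoned that the paths would differ in where the two alkene methyl groups would stand. The forecaster pictured the endo methyl groups close to the methyl group on N7 and to the trifluoroacetyl group. The forecaster argued that the endo arrangement would gain no attraction from the carbonyl group and would pay for the close contact. The exo arrangement should avoid that contact. The forecaster expected that the exo path would have the lower barrier. Unless something else is named, an energy here is an electronic energy at ωB97M-V/def2-TZVP on geometries from B3LYP-D3(BJ)/def2-SVP in the gas phase, and a barrier is counted from the separated molecules. The blind forecast that the exo path would have the lower barrier does not hold: the barrier in electronic energy above the separated molecules at ωB97M-V/def2-TZVP//B3LYP-D3(BJ)/def2-SVP in the gas phase on the exo path, 12.5 kcal/mol, and that on the endo path, 13.4 kcal/mol, are about the same.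

Each path passes through a saddle point of its own, and the two forming bonds describe it. The bond orders are of Wiberg's kind, in the IAO basis and the charges are IAO charges, at B3LYP-D3(BJ)/def2-SVP. In the computed exo geometry, N5-C2 at the exo transition state, 2.04 Å, is shorter than N1-C9, 2.20 Å. In the computed endo geometry, N5-C2 at the endo transition state, 2.16 Å, and N1-C9, 2.13 Å, are about the same, and at the endo transition state, N5-C2 and N1-C9 are about equally far along. Placed along the reaction path, the transition state is early in both paths. The gap between the two saddle points can now be stated. The barrier in electronic energy above the separated molecules at ωB97M-V/def2-TZVP//B3LYP-D3(BJ)/def2-SVP in the gas phase of the endo path and that of the exo path lie 0.9 kcal/mol apart, which counts as about the same. The exo path and the endo path lie too close to name a winner.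

What separates the two transition states can be asked one bond at a time. For the new bond at the methyl-bearing end of the chain, N5-C2 at the endo transition state, 2.16 Å, is longer than that bond at the exo transition state, 2.04 Å. For the new bond at the acyl-bearing end, N1-C9 at the exo transition state, 2.20 Å, is longer than that bond at the endo transition state, 2.13 Å. The charges on the reacting atoms are the next question. Among the computed charges, the two paths are about the same in the charge on N1 and the charge on C2, all at the transition state. The contrast lies on N5 and C9. At the nitrogen end of the new N5-C2 bond, the charge on N5 at the endo transition state, -0.20 e, is more negative than that at the exo transition state, -0.16 e. At the carbon end of the new N1-C9 bond, the charge on C9 at the endo transition state, -0.09 e, is more negative than that at the exo transition state, -0.05 e.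

Beyond the saddle points stand the two ring products. For these, the reaction energy in electronic energy between the separate, relaxed molecules of the two sides at ωB97M-V/def2-TZVP//B3LYP-D3(BJ)/def2-SVP in the gas phase on the exo path, -43.9 kcal/mol, and that on the endo path, -43.9 kcal/mol, are about the same. A second pair of barriers belongs to the same two geometries. In that pair, the barrier in electronic energy above the separated molecules at B3LYP-D3(BJ)/def2-SVP in the gas phase on the endo path, 5.8 kcal/mol, is higher than that on the exo path, 4.4 kcal/mol.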